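`C/[N+:6]([CH2-:4])=[CH:3]/C#N.N#CC[CH:7]=[CH2:1]`

Groups on and next to the reacting atoms, straight from the drawing: a cyano group on C3, a methyl group on N6, a cyanomethyl group on C7, and nothing but hydrogens on C4 and C1, all in `C/[N+:6]([CH2-:4])=[CH:3]/C#N.N#CC[CH:7]=[CH2:1]>>C[N:6]1[CH2:4][CH2:1][C@H:7](CC#N)[C@@H:3]1C#N`. The step drawn here, read from left to right, is a 1,3-dipolar cycloaddition of an azomethine ylide to an alkene.

Left side, the ylide: its three-atom unit is C4, N6, C3. N6 is the centre. It bears the positive formal charge, carries the methyl group, and is drawn with a double bond to C3 and a single bond to C4. C4 is a methylene end with the negative formal charge. C3 has one hydrogen and the cyano group, whose carbon is bonded directly to it.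

The alkene is a terminal one. C1 is a bare methylene end, double-bonded to C7. C7 has one hydrogen and a methylene carbon that links it to a second cyano group.

Two bonds form. C3-C7 joins the carbon with the cyano group to the carbon with the cyanomethyl group, and C4-C1 joins the two methylene ends. C7-C1 drops to a single bond. The double bond drawn at N6 is gone as well, and neither formal charge remains. The transition state of this step has the exo shape.

The product `C[N:6]1[CH2:4][CH2:1][C@H:7](CC#N)[C@@H:3]1C#N` holds a new five-membered ring closed through N6, which keeps its methyl group. C3 and C7 are now stereocentres, each bearing a hydrogen and its own side group.

Geometries from B3LYP-D3(BJ)/def2-SVP; on them electronic energies in the gas phase, barriers from the complex of the two partners. From the separated molecules this step's barrier at B3LYP/def2-SVP reads 7.2 kcal/mol; they first bind to a complex 5.3 kcal/mol below them, and from that complex the barriers here are counted. Keep basis-set superposition in mind: with a double-zeta basis, partners that sit close use each other's basis functions, so the complex and the saddle point both come out a few kcal/mol too low relative to the separated molecules. Between B3LYP/def2-SVP and B3LYP-D3(BJ)/def2-SVP this step's barrier moves by -3.6 kcal/mol: from 12.5 kcal/mol to 8.9 kcal/mol. That move has a median of -2.1 kcal/mol in its class (308 steps computed alike) and runs from -3.2 kcal/mol to -1.3 kcal/mol in eight of ten: this step lies under the lower end of that span. What to allow for on a next step of this class computed alike: 1.1 kcal/mol around the barrier at B3LYP/def2-SVP with the class's median added, as in eight of ten or more of these steps. This step's own sum, 10.4 kcal/mol, misses its barrier at B3LYP-D3(BJ)/def2-SVP by 1.5 kcal/mol: more than the allowance; with nothing added the two barriers lie 3.6 kcal/mol apart; this step is one of the 308 steps counted.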